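`C[C:7]([CH:2]=[CH2:3])=[CH2:9].C1CC1[CH:5]=[O:8]>>C[C:7]1=[CH:2][CH2:3][C@H:5](C2CC2)[O:8][CH2:9]1`

`N#C[C:7]([CH:2]=[CH2:3])=[CH2:9].C1CC1[CH:5]=[O:8]>>N#C[C:7]1=[CH:2][CH2:3][C@H:5](C2CC2)[O:8][CH2:9]1`

Taken from left to right as drawn, the one reaction is a hetero-Diels-Alder reaction of a diene with a heterodienophile and so is the other.

The methyl member and the cyano member start from the same aldehyde, with its cyclopropyl group on C5 and its double bond between C5 and O8. On the left-hand side of each stand two separate molecules: that aldehyde and a diene whose chain runs C9, C7, C2, C3, with double bonds at C7-C9 and C3-C2. On the right-hand side of each stands one molecule holding a ring of six atoms: O8, C5, C3, C2, C7 and C9. The right-hand side has two bonds that the left-hand side lacks: C3-C5 and C9-O8 are new single bonds. C3-C2, C7-C9 and C5-O8 each drop to a single bond, and C2-C7 rises to a double bond. The two members differ in one group: a methyl group in the one, a cyano group in the other. On the left-hand side that group sits on C7, the inner diene carbon bonded to C9. On the right-hand side it sits on C7 again, now a ring carbon at the C2-C7 double bond. C7 is itself an atom whose bonds change, and it lies next to C9, one end of the new C9-O8 bond.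

The reaction energies compared come from the single level B3LYP-D3(BJ)/def2-SVP, for the gas phase; the four numbers rest on the structures optimised at B3LYP-D3(BJ)/def2-SVP, on which the harmonic frequencies are computed at the same level; lower means more negative or less positive, and a lower member is named only where the two differ by more than 1.0 kcal/mol; one definition serves both members: right-hand side less left-hand side, taken between the separate, relaxed molecules of the two sides; the zero-point-corrected energy of a molecule is its electronic energy together with what its harmonic vibrations hold at absolute zero. The methyl member's reaction energy in electronic energy amounts to -23.6 kcal/mol, the cyano member's to -25.1 kcal/mol; the difference comes to 1.5 kcal/mol, and the lower value belongs to the cyano member. In the zero-point-corrected energy the methyl member shows a reaction energy of -18.8 kcal/mol, the cyano member one of -20.1 kcal/mol: a difference of 1.3 kcal/mol, and the cyano member lies lower. On paper, the cyano member's reaction forwards and the methyl member's backwards add up to an exchange, whose energy is the cyano member's reaction energy less the methyl member's. From electronic energy to the zero-point-corrected energy, +4.8 kcal/mol is the shift of the methyl member's reaction energy and +5.0 kcal/mol that of the cyano member's; the difference was -1.5 kcal/mol and becomes -1.3 kcal/mol: a change of 0.2 kcal/mol. For 479 pairs from 470 reactions of the class, this change of the kind of energy shifts a reaction energy by 5.2 kcal/mol and the difference within a pair by 0.2 kcal/mol, median sizes; in eight pairs out of ten the difference changes by at most 0.4 kcal/mol; for the 337 pairs that can be ranked in electronic energy, the ranking in the zero-point-corrected energy is the same in 329, reversed in none and too close to call in 8; that count includes this pair. If the pair is a new one of this class, take the difference in the zero-point-corrected energy to be its value in electronic energy: within 0.4 kcal/mol of that value eight times out of ten; in 329 of the 337 ranked pairs the lower member stays the same; the 0.2 kcal/mol of a difference compares with 5.2 kcal/mol for a reaction energy on its own: at least double; what is measured is the change of the kind of energy, not the error of the harmonic treatment. This pair's own difference changes by 0.2 kcal/mol between the two settings, within the rule's 0.4 kcal/mol; the ranking is the same both times: the cyano member lies lower in electronic energy and in the zero-point-corrected energy.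

How often such an estimate holds was counted on some computed cases of the class; for further cases it may hold less often.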